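`O=C[C:4]([CH:7]=[CH2:6])=[CH2:9].FC[CH:1]=[O:8]`

How high is the barrier for this ring closure, and how much does the number depend on the level of theory?

Begin with the bonds. Two have to be made, C6-C1 and C9-O8, in this reaction: `O=C[C:4]([CH:7]=[CH2:6])=[CH2:9].FC[CH:1]=[O:8]>>O=C[C:4]1=[CH:7][CH2:6][C@H:1](CF)[O:8][CH2:9]1`. No atom leaves either molecule. C1-O8 drops to a single bond. C6-C7 drops to a single bond, C4-C9 drops to a single bond, and C7-C4 rises to a double bond.

Now read the partners as drawn. In the diene, C4 carries the formyl group and is joined to C7, C9 is a methylene end on C4, and C6 is a methylene end on C7. In the other molecule, C1 carries the fluoromethyl group and is double-bonded to O8. The ring of the product holds six atoms: C4, C7, C6, C1, O8 and C9. The formyl group stays on C4, and the fluoromethyl group stays on C1.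

As drawn, from left to right, this step is a hetero-Diels-Alder reaction of a diene with a heterodienophile.

The calculation locates the saddle point and the minima on both sides at B3LYP-D3(BJ)/def2-SVP. At that saddle point the reacting atoms form a ring of six atoms, and its shape is endo. Every other level here is a single point on those same structures.

Two things are open. How high is the barrier? And what becomes of that number, and of the reaction energy, when the level changes?

Here the level is B3LYP-D3(BJ)/def2-SVP in the gas phase, energies are told in electronic energy and a barrier is measured from the separated molecules, save where something else is named. For the optimised structures themselves, the step has a barrier that comes to 13.0 kcal/mol in electronic energy above the separated molecules at B3LYP-D3(BJ)/def2-SVP in the gas phase. The reaction as a whole comes with a reaction energy of -34.0 kcal/mol in electronic energy between the separate, relaxed molecules of the two sides at B3LYP-D3(BJ)/def2-SVP in the gas phase.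

The opening single point brings in another functional and another basis set, and it yields a barrier that comes to 14.5 kcal/mol in electronic energy above the separated molecules at M06-2X/6-31G(d)//B3LYP-D3(BJ)/def2-SVP in the gas phase. For the overall reaction, the same single points give a reaction energy of -40.2 kcal/mol in electronic energy between the separate, relaxed molecules of the two sides at M06-2X/6-31G(d)//B3LYP-D3(BJ)/def2-SVP in the gas phase. From B3LYP-D3(BJ)/def2-SVP to M06-2X/6-31G(d)//B3LYP-D3(BJ)/def2-SVP the barrier, counted from the separated molecules, rises by 1.5 kcal/mol; both barriers are in electronic energy in the gas phase.

Return to the basis set of the optimisation with a third functional, and the step shows a barrier that comes to 10.8 kcal/mol in electronic energy above the separated molecules at PBE0-D3(BJ)/def2-SVP//B3LYP-D3(BJ)/def2-SVP in the gas phase. Its overall reaction carries a reaction energy of -42.7 kcal/mol in electronic energy between the separate, relaxed molecules of the two sides at PBE0-D3(BJ)/def2-SVP//B3LYP-D3(BJ)/def2-SVP in the gas phase. From B3LYP-D3(BJ)/def2-SVP to PBE0-D3(BJ)/def2-SVP//B3LYP-D3(BJ)/def2-SVP the barrier, counted from the separated molecules, falls by 2.2 kcal/mol; both barriers are in electronic energy in the gas phase.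

Now keep that functional and change its basis set, which leaves a barrier that comes to 13.7 kcal/mol in electronic energy above the separated molecules at PBE0-D3(BJ)/def2-TZVP//B3LYP-D3(BJ)/def2-SVP in the gas phase. The overall reaction then comes with a reaction energy of -37.4 kcal/mol in electronic energy between the separate, relaxed molecules of the two sides at PBE0-D3(BJ)/def2-TZVP//B3LYP-D3(BJ)/def2-SVP in the gas phase. From B3LYP-D3(BJ)/def2-SVP to PBE0-D3(BJ)/def2-TZVP//B3LYP-D3(BJ)/def2-SVP the barrier, counted from the separated molecules, moves by 0.7 kcal/mol: the two values count as about the same; both barriers are in electronic energy in the gas phase.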